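In `CC(=O)[CH:2]=[N+:5]=[N-:7].CO[C:6]#[CH:8]>>CO[C:6]1=[CH:8][N:7]=[N:5][C@@H:2]1C(C)=O` the bonds to be made are C2-C6 and N7-C8. The step drawn here, read from left to right, is a 1,3-dipolar cycloaddition of a diazo compound to an alkyne. On the left, `CC(=O)[CH:2]=[N+:5]=[N-:7]` is a methyl ketone whose carbonyl carbon carries the diazo carbon C2; C2 bears one hydrogen, and the diazo unit is C2, N5 and N7, with the formal plus charge on N5 and the formal minus charge on N7. Its partner `[CH:8]#[C:6]OC` is an alkyne, C6 and C8, with the oxygen of a methoxy group on C6 and one hydrogen on C8. In the product `CO[C:6]1=[CH:8][N:7]=[N:5][C@@H:2]1C(C)=O`, C2-N5 drops to a single bond and C6-C8 drops to a double bond. The new ring has five members: C2, N5, N7, C8 and C6. The product carries no formal charges. C2 now has four different groups on it, the hydrogen, the acetyl group, N5 and C6, and it is drawn as a stereocentre of one configuration. A barrier is counted from the separated molecules; one level serves throughout, B3LYP-D3(BJ)/def2-SVP, and the energies are electronic; the geometries are those optimised in the gas phase, and a solvent model enters by single-point energies on them. For this step the calculation gives a barrier of 17.5 kcal/mol in a conductor-like polarizable continuum model of acetonitrile and of 16.4 kcal/mol in the SMD (solvation model based on density) continuum model of acetonitrile: the change of model shifts the barrier by -1.1 kcal/mol. In the class as counted, 520 steps, the median of the shifts is -0.8 kcal/mol, and -1.3 kcal/mol to -0.2 kcal/mol is the span of eight in ten; this step is one of the counted; it lies within that span. For a further step that belongs to this class, take 0.8 kcal/mol off the value in the conductor-like model of acetonitrile, and the result estimates that step's barrier in the SMD model of acetonitrile, the margin being 0.6 kcal/mol, the span's greatest distance from the median; such a margin leaves each model's own error aside; more than half of the median shift is margin here (0.6 kcal/mol of 0.8 kcal/mol): the direction carries to a further step, the size much less so. This step's barrier by the rule is 17.5 kcal/mol less 0.8 kcal/mol, which is 16.7 kcal/mol; the barrier computed in the SMD model of acetonitrile is 16.4 kcal/mol, a distance of 0.3 kcal/mol, inside the margin; without the 0.8 kcal/mol of the rule the gap is 1.1 kcal/mol.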